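`C/[CH:2]=[CH:5]\[C:4](N)=[C:8](/N)O`

Four bonds have to be reworked here, C8-C2, C8-C4, C4-C5 and C5-C2, in the step `C/[CH:2]=[CH:5]\[C:4](N)=[C:8](/N)O>>C[C@@H:2]1[CH:5]=[C:4](N)[C@:8]1(N)O`. A carbon-carbon bond forms, a carbon-carbon single bond becomes a double bond and two carbon-carbon double bonds become single bonds: this pattern the step shares with the other members of its class, steps that start from one molecule, all from a public data set, all recomputed alike. For the class it counts which bonds change and which of them share an atom, nothing else in the molecule; no member has more than 10 non-hydrogen atoms. C5-C2 and C8-C4 are the double bonds of this open-chain diene, and C4-C5 is the single bond between them. C2 carries a methyl group and one hydrogen, C5 carries one hydrogen, C4 carries an amino group, and C8 carries an amino group and a hydroxyl group. Across C5-C2 the methyl group stands cis to C4, and across C8-C4 the amino group on C8 stands cis to C5. The molecule is neutral, with no formal charge on any atom. C8-C2 forms between C2 and C8, the two ends of the chain. C8-C4 drops to a single bond, C5-C2 drops to a single bond, and C4-C5 rises to a double bond. What is new in the product is a four-membered carbon ring, in which C2 and C8 are saturated stereocentres as drawn, C5 bears its hydrogen on the ring double bond and C4 its amino group. Barriers from the minimum at the reactant end of the path, in electronic energy, in the gas phase, on geometries optimised at B3LYP-D3(BJ)/def2-SVP. From B3LYP-D3(BJ)/def2-SVP to ωB97M-V/def2-TZVP this step's barrier goes from 48.8 kcal/mol to 49.3 kcal/mol: by +0.5 kcal/mol. Over 388 steps of the class, computed alike, that change has a median of +1.2 kcal/mol; its middle eight tenths run from -0.1 kcal/mol to +2.5 kcal/mol: this step lies inside that span. A median move of +1.2 kcal/mol is less than the scatter around it: the allowance counts for more than the median; for a next step computed alike expect the barrier at ωB97M-V/def2-TZVP within 1.3 kcal/mol of its barrier at B3LYP-D3(BJ)/def2-SVP plus the class's median: in the class itself that held for eight of ten or more of the steps. This step's own barriers, 48.8 kcal/mol at B3LYP-D3(BJ)/def2-SVP and 49.3 kcal/mol at ωB97M-V/def2-TZVP, differ by 0.5 kcal/mol; the sum with the median, 50.0 kcal/mol, is 0.7 kcal/mol off, within the allowance; on this step the median added makes the miss larger, not smaller. This step belongs to the 388 steps counted.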